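`C[N+:8](=[CH2:1])[C-:7](C(F)(F)F)[C:4](CC#N)=[O:9]>>C[N:8]1[CH2:1][O:9][C:4](CC#N)=[C:7]1C(F)(F)F`

`CCC[C:4]([C-:7](C(F)(F)F)[N+:8](C)=[CH2:1])=[O:9]>>CCC[C:4]1=[C:7](C(F)(F)F)[N:8](C)[CH2:1][O:9]1`

As drawn, from left to right, either reaction is a ring closure of an acyl azomethine ylide to a 4-oxazoline.

Same in both: the reacting core. N8 carries a methyl group, a double bond to the methylene carbon C1 and a single bond to C7. It holds the formal plus charge, and C7 holds the formal minus charge. C7 bears a trifluoromethyl group and the acyl carbon C4, and C4 is double-bonded to O9. The new bond is C1-O9, which closes a five-membered ring of C1, O9, C4, C7 and N8. No bond breaks outright as drawn. C4-O9 drops to a single bond, N8-C1 drops to a single bond, and C7-C4 rises to a double bond, so the formal charges disappear.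

The one change sits on C4: a cyanomethyl group in the cyanomethyl member, a propyl group in the propyl member. C4 itself neither gains nor loses a bond, and it stands next to O9, the atom that takes the new bond. Each product is a neutral oxazoline, with C1 now a methylene between N8 and O9 and the varied group on the ring carbon C4.

At 1.0 kcal/mol or less a gap counts as too close to call; both kinds of energy rest on the geometries computed at B3LYP-D3(BJ)/def2-SVP, and the harmonic frequencies are computed there too; all barriers here come from one level, B3LYP-D3(BJ)/def2-SVP, in the gas phase; both members' barriers are counted from the reactant at its lowest located minimum; for the free energies every molecule counts as an ideal gas at 1 atm and 298.15 K.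

The cyanomethyl member comes to a barrier of 5.9 kcal/mol in electronic energy, the propyl member to one of 3.5 kcal/mol: the propyl member has the lower barrier, by 2.4 kcal/mol.

In free energy the calculation gives 5.6 kcal/mol for the cyanomethyl member and 3.4 kcal/mol for the propyl member; between the two lies a gap of 2.2 kcal/mol, the propyl member being the lower.

From electronic energy to free energy the cyanomethyl member's barrier moves by -0.3 kcal/mol and the propyl member's by -0.1 kcal/mol; taken as the propyl member's barrier less the cyanomethyl member's, the gap is -2.4 kcal/mol in electronic energy and -2.2 kcal/mol in free energy, a move of 0.2 kcal/mol.

Over 30 counted pairs, made of 33 reactions of this class, by size, the median move is 0.4 kcal/mol for a barrier and 0.3 kcal/mol for a gap, and eight gaps of ten move by 0.4 kcal/mol or less; taken over the 16 pairs whose gap is called in electronic energy: the same order in free energy in 16, the other order in none, too close to call in none; the class's count takes in this pair too.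

With a further pair of the class in view, the gap in electronic energy carries over to free energy as it is, within 0.4 kcal/mol in eight cases of ten; the barriers themselves move somewhat further: 0.4 kcal/mol in the median against 0.3 kcal/mol, less than twice as far; how true the harmonic treatment is lies outside these numbers.

This pair's gap moves by 0.2 kcal/mol, within the allowance of 0.4 kcal/mol; the pair's order holds: the propyl member has the lower barrier in electronic energy and in free energy.

How often such an estimate holds was counted on some computed cases of the class; for further cases it may hold less often.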